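In the drawing `Oc1c(ccc(CCC(=O)c2c(O)cc([c:3]c2O[C@H]2[C@H](O)[C@H](O)[C@@H](O)[C@@H](O2)C)OC[CH:7]=[CH2:2])c1)O>>Oc1cc(CCC(=O)c2c(O[C@H]3[C@H](O)[C@@H]([C@@H](O)[C@H](C)O3)O)[c:3]3[C@@H:7]([CH2:2])COc3cc2O)ccc1O`, C3 is a ring carbon carrying the unpaired electron. One neighbour of C3 bears the allyloxy group, and the other bears the oxygen of the sugar. C7 is the inner alkene carbon of that allyl arm, and C2 is its outer methylene end. The bond C7-C3 forms, C2-C7 becomes a single bond, and C2 carries the unpaired electron in the product. What happens here is a closure of a five-membered ring by an aryl radical on an allyl group.

The forecaster reasoned that an aryl radical is very reactive because its unpaired electron gains no delocalisation from the ring. It argued that trading a weak alkene pi bond for a strong carbon-carbon bond should favour the step. The forecaster expected some cost from turning the allyl arm toward the radical orbital and from the short tether. It concluded that the barrier should stay small, with an early transition state. It inferred that the forming bond should remain long.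

The allyl arm has C2-C7 of length 1.32 Å at the start of the path. The computed ring closure shows C7-C3 of length 2.30 Å at the saddle, and the allyl arm has C2-C7 measuring 1.34 Å in the transition structure. The forecast of 2.28 Å for C7-C3 came out 0.02 Å too short. For the finished ring, the optimised structures give a C7-C3 length of 1.53 Å at the product end of the path and C2-C7 at 1.49 Å at the end of the path.

On the question of height, counting starts at the minimum at the start of the path, with gas-phase electronic energy. The neural network potential OrbMol v2 yielded both geometries and energies. The computation finds a barrier that comes to 1.3 kcal/mol. The blind guess of 6.0 kcal/mol for the barrier turned out 4.7 kcal/mol too high. Over the whole step there is a reaction energy that comes to -36.6 kcal/mol from start to end of the path. A single initial conformer underlies the barrier. The potential aims to copy ωB97M-V with def2-TZVPD.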